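`CC(C)(C)[C:9]([SiH:2](C)C)=[O:6]`

Two bonds are at stake today, Si2-O6 and Si2-C9: which one is made, and which one is broken? Read it from the structures: `CC(C)(C)[C:9]([SiH:2](C)C)=[O:6]>>CC(C)(C)[C:9][O:6][SiH:2](C)C`. The step drawn here, read from left to right, is a 1,2-shift of silicon from carbon to oxygen in an acylsilane. What do you have on the left? C9 is a carbonyl carbon, double-bonded to O6, and it also carries a tert-butyl group and Si2. Si2 bears two methyl groups and one hydrogen. And on the right? Si2 is bonded to O6, and O6 links it to C9. Si2-O6 forms, Si2-C9 breaks, and C9-O6 drops to a single bond. What sits at C9 in the product? You count two bonds as drawn, one to O6 and one to the tert-butyl group: the product is a carbene. One level serves throughout, B3LYP-D3(BJ)/def2-SVP, and the energies are electronic; the geometries are those optimised in the gas phase, and a solvent model enters by single-point energies on them; the zero of every barrier is the reactant at its lowest located minimum. From the gas phase to a conductor-like polarizable continuum model of acetonitrile this step's barrier goes from 36.9 kcal/mol to 37.7 kcal/mol: a change of +0.8 kcal/mol. Across the 105 steps counted in this class, the barrier shifts by a median of +1.0 kcal/mol, in eight of ten steps by +0.2 kcal/mol to +1.7 kcal/mol; this step belongs to those counted and lies within that span. For a further step that belongs to this class, its barrier in the gas phase plus 1.0 kcal/mol stands for the one in the conductor-like model of acetonitrile; the margin on that is 0.8 kcal/mol, the span's greatest distance from the median; no error of a continuum model is in that margin, only the spread of the shift; at 0.8 kcal/mol the margin is over half of the median's 1.0 kcal/mol: the rule says which way the barrier shifts rather than how far. This step's barrier by the rule is 36.9 kcal/mol plus 1.0 kcal/mol, which is 37.9 kcal/mol, and the calculation in the conductor-like model of acetonitrile has 37.7 kcal/mol, and that leaves 0.2 kcal/mol, inside the margin; the barrier in the gas phase, left as it is, lies 0.8 kcal/mol from the value computed in the conductor-like model of acetonitrile. This step's gas-phase barrier is better taken from ωB97M-V/def2-TZVP, which on the same geometries gives 29.6 kcal/mol.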